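Which bonds have to be made and broken in `COC(=O)[CH:9]=[N+:8]=[N-:7].C/[N:2]=[CH:4]/CCC#N>>COC(=O)[C@H:9]1[N:8]=[N:7][N:2](C)[C@H:4]1CCC#N`, and what sits at the reacting atoms? The step drawn here, read from left to right, is a 1,3-dipolar cycloaddition of a diazo compound to an imine. C9-C4 and N7-N2 are the new bonds, and no bond breaks outright: C9-N8 drops to a single bond, and C4-N2 drops to a single bond. The diazo compound is methyl diazoacetate. Its C9 carries one hydrogen and the methyl ester group, and its nitrogen chain runs from N8, with a formal positive charge, to the terminal N7, with a formal negative charge. The imine has a methyl group on N2, while C4 carries one hydrogen and a chain of two methylene units ending in the cyano group. The product is a five-membered ring of C9, N8, N7, N2 and C4, with a double bond between N8 and N7 and no formal charges. Both C9 and C4 are stereocentres as drawn. Barriers are told in electronic energy, at B3LYP-D3(BJ)/def2-SVP; every structure stays as optimised in the gas phase; a solvent model changes the energy alone; a barrier is counted from the separated molecules. From a conductor-like polarizable continuum model of acetonitrile to the SMD (solvation model based on density) continuum model of acetonitrile this step's barrier goes from 21.2 kcal/mol to 20.3 kcal/mol: a change of -0.9 kcal/mol. Across the 65 steps counted in this class, the median of the shifts is -0.9 kcal/mol, and -1.5 kcal/mol to -0.4 kcal/mol is the span of eight in ten; this step, itself counted, lies within that span. With a further step of the class in view, to get the barrier in the SMD model of acetonitrile, take 0.9 kcal/mol off the one in the conductor-like model of acetonitrile; the margin that goes with the estimate is 0.6 kcal/mol (so far does the span reach from its median); the margin is as wide as the shift scatters in the class and says nothing of a model's accuracy; more than half of the median shift is margin here (0.6 kcal/mol of 0.9 kcal/mol): the direction carries to a further step, the size much less so. For the step at hand, 21.2 kcal/mol less 0.9 kcal/mol gives 20.3 kcal/mol, the very value computed in the SMD model of acetonitrile, to the tenth; had nothing been taken off, 0.9 kcal/mol would lie between the two.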